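In `C/[N+:1]([CH2-:8])=[CH:7]/C.N#CC[CH:3]=[CH2:6]>>C[N:1]1[CH2:8][C@@H:3](CC#N)[CH2:6][C@H:7]1C` the bonds to be made are C7-C6 and C8-C3, C6-C3 drops to a single bond, as does N1-C7, and no bond is drawn as breaking. The new bonds join C7 and C8, the two carbons flanking N1, to the alkene carbons C6 and C3, and a ring of five atoms closes through N1. The second reaction, `C/[N+:1]([CH2-:8])=[CH:7]/[C:5](C)=O.N#CC[CH:3]=[CH2:6]>>C[N:1]1[CH2:8][C@H:3](CC#N)[CH2:6][C@@H:7]1[C:5](C)=O`, makes the same two bonds and differs in one group: the methyl member has a methyl group on C7, the acetyl member an acetyl group attached through C5. C7 is itself an atom that gains a bond, so the change sits directly on a reacting atom. What does this one group do to the barrier, and what differs at the transition state?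

Throughout, energies are given in electronic energy at ωB97M-V/def2-TZVP//B3LYP-D3(BJ)/def2-SVP in the gas phase and a barrier is counted from the separated molecules, unless something else is named. In the calculation, going from the acetyl member to the methyl member lowers the barrier in electronic energy above the separated molecules at ωB97M-V/def2-TZVP//B3LYP-D3(BJ)/def2-SVP in the gas phase by 4.7 kcal/mol, from 4.0 kcal/mol to -0.7 kcal/mol.

The methyl member's transition state is exo, and the acetyl member's is exo, with its carbonyl group turned s-cis to the reacting N1-C7 double bond. For what follows, by bond order is meant the Wiberg bond order in the IAO basis, by charge the IAO charge, at B3LYP-D3(BJ)/def2-SVP. The group stands on C7, and the new bond to look at next is C7-C6. What charge sits on C7, the atom that carries the group? The charge on C7 at the transition state of the methyl member, -0.11 e, is more positive than that at the transition state of the acetyl member, -0.18 e. At the alkene end of this bond, the charge on C6 at the transition state of the methyl member, -0.33 e, is more negative than that at the transition state of the acetyl member, -0.29 e. Turning to the other new bond, C8-C3, the charge on C8 at the transition state of the acetyl member, -0.21 e, is more positive than that at the transition state of the methyl member, -0.32 e, and the charge on C3 at the transition state of the acetyl member, -0.15 e, and that at the transition state of the methyl member, -0.16 e, are about the same.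

How far have the forming bonds come? The mean share of their change in bond order that the two forming bonds have made at the transition state of the methyl member, 23%, is smaller than that at the transition state of the acetyl member, 29%, and the transition state is early in both members. How evenly do they change? The synchronicity at the transition state of the acetyl member, 0.82, is smaller than that at the transition state of the methyl member, 1.00, and at the transition state of the methyl member, C7-C6 and C8-C3 are about equally far along.

Where does each reaction end? The reaction energy in electronic energy between the separate, relaxed molecules of the two sides at ωB97M-V/def2-TZVP//B3LYP-D3(BJ)/def2-SVP in the gas phase for the acetyl member, -57.9 kcal/mol, is higher than that for the methyl member, -73.8 kcal/mol.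

Does the charge on C6 go along with the barrier here?

In this pair the lower barrier in electronic energy above the separated molecules at ωB97M-V/def2-TZVP//B3LYP-D3(BJ)/def2-SVP in the gas phase goes with the more negative charge on C6 at the transition state.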